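Problem as set: take `C=[C:2](O[CH2:6]C)[O:4]N>>C=[C:2]1O[CH:6]1C.N[OH:4]`. How high is the barrier above the reactant, and what are the four distances C6-C2, O4-H6, C6-H6 and C2-O4 at the transition state? The energies are electronic energies at B3LYP-D3/TZVP in the gas phase, each side as the set optimised it, each molecule on its own: the energies and the saddle point come from the RGD1 data set, which assigned the saddle point to this reaction with a trained classifier and reports no path followed from it at a DFT level. Ours are the bond orders (Wiberg, IAO basis) and the IAO charges, at B3LYP-D3(BJ)/def2-SVP on the set's geometries.

Solution. Read the drawing before anything else. The reactant `C=[C:2]([O:4]N)O[CH2:6]C` has C2 as the carbon that carries the terminal methylene group, the ether oxygen and the aminooxy oxygen O4. C6 is the ethyl carbon on the ether oxygen, and H6 sits on it. In the products, C6-C2 forms and closes a three-membered ring that holds the ether oxygen, giving `C=[C:2]1O[CH:6]1C`. O4-H6 forms, giving `N[OH:4]`. C6-H6 breaks and C2-O4 breaks. The reacting atoms C2, O4, H6 and C6 make a ring of four atoms at the transition state.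

What would one guess from the structures alone? The forecaster reasoned that a strong bond from a vinylic carbon to oxygen and a bond from carbon to hydrogen must both be given up, and mistook the latter, which is α to the ether oxygen, for an unactivated bond. It reasoned that the small ring with its exocyclic double bond would be expensive, and that the ether oxygen and the methyl group should give only some help. The barrier guess was taken from what the forecaster thought usual for four-centre eliminations with such a ring closure. For the geometry the forecaster argued that C2 and C6 are already near each other through the shared ether oxygen, and that a product side of greater energy should mean a product-like saddle point. It expected the ring closure to be partial and H6 to be partly handed over to O4, with its old bond appreciably stretched.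

Now the energies. The calculation finds a 98.0 kcal/mol barrier above the reactant. The blind forecast of 82.0 kcal/mol for the barrier lies 16.0 kcal/mol under the calculated value. The balance between the two sides is a reaction energy that comes to 27.8 kcal/mol, and the way back has a reverse barrier of 70.2 kcal/mol above the separate products.

Next question: where does the saddle point sit between the two sides? This is a late transition state, and the four forming and breaking bonds have made 63% of their change in bond order on average at the transition state.

Then the geometry. The optimised saddle point has 2.01 Å for C6-C2 and 1.03 Å for O4-H6 and 1.76 Å for C6-H6 and 2.08 Å for C2-O4. On the ring-closing contact: the forecast of 1.95 Å for C6-C2 is 0.06 Å shorter than the calculated value and counts as a hit. For the bond that gives up the hydrogen, the forecast of 1.35 Å for C6-H6 is 0.41 Å shorter than the calculated value. How far has each of these two come? C6-C2 has made 29% of its change in bond order, and C6-H6 has made 79% of its change in bond order.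

In short: a barrier of 98.0 kcal/mol above the reactant at B3LYP-D3/TZVP; C6-C2 at 2.01 Å and O4-H6 at 1.03 Å and C6-H6 at 1.76 Å and C2-O4 at 2.08 Å at the transition state.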